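On seeing the structures, the forecaster thought of a migration of one carbon from a carbon neighbour onto a nitrogen neighbour. The reactant `[H]/N=[CH:1]\[C:3](=C)/[N:6]=[C:9](\C)CN` carries the terminal imine carbon C1 on the vinylic carbon C3, and C3 in turn is bonded to the imine nitrogen N6. In the product `[H]/N=[CH:1]\[N+:6]([C-:3]=C)=[C:9](\C)CN` the same C1 sits on N6, which is drawn with a positive formal charge, while C3 is drawn with a negative one. Two bonds carry the event as drawn: C1-N6 forms and C3-C1 breaks. The three atoms C1, C3 and N6 make up a three-membered ring at the transition state.

The forecaster reasoned that the lone pair on N6 should reach for C1. It reasoned that C1 could take up electron density through its own double bond to the terminal nitrogen. The electrons of the departing bond were expected to stay on C3, and N6 was expected to become a cationic centre with three substituents. The forecaster argued that a product with separated charges would lie above the neutral reactant in a calculation without a surrounding medium. The forecaster inferred that the transition state should therefore look like the product. The new bond to nitrogen was expected to be already substantially made, and the old carbon-carbon bond was expected to be stretched beyond a normal single bond. For the barrier, the forecaster reasoned that it would have to cover the climb to the product, the cost of the three-membered bridge and the lost conjugation between C1 and C3. The forecaster judged that the methyl and aminomethyl groups on C9 would remain spectators.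

The geometry comes before the energies. At the saddle point the calculation gives C1-N6 at 1.55 Å and C3-C1 at 1.83 Å at the transition state. For reference, the calculation gives a C3-C1 distance of 1.49 Å at the reactant end of the path for the bond that is given up, and a C1-N6 distance of 1.46 Å at the product end of the path for the bond that replaces it. A word on definitions is needed here: the charges are IAO charges and the bond orders are of Wiberg's kind, in the IAO basis, at B3LYP-D3(BJ)/def2-SVP. By that count the calculation gives a C1-N6 bond order of 0.73 at the transition state and a C3-C1 bond order of 0.48. Expressed as progress, C1-N6 stands at 80% of its change in bond order, and C3-C1 stands at 55% of its change in bond order. The neighbouring imine bond is also touched, the calculation giving a C9-N6 bond order of 1.55. As to the course of the path, along the path the bonds change in one stage.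

The charges speak to the picture of charge separation. On the nitrogen the calculation gives a charge of -0.29 e on N6 at the reactant end of the path and a charge of -0.07 e on N6 at the transition state. On the carbon that is left, it gives a charge of 0.08 e on C3 at the reactant end of the path and a charge of -0.06 e on C3 at the transition state.

The energies need their convention: what follows is electronic energy at ωB97M-V/def2-TZVP on geometries from B3LYP-D3(BJ)/def2-SVP in the gas phase wherever nothing else is named, with each barrier counted from the minimum at the reactant end of the path. Between the two minima the calculation gives a reaction energy of 64.3 kcal/mol in electronic energy between the minima at the two ends of the path at ωB97M-V/def2-TZVP//B3LYP-D3(BJ)/def2-SVP in the gas phase. The height of the saddle point was evaluated with three functionals: on this one geometry the barrier in electronic energy above the minimum at the reactant end of the path in the gas phase comes to 75.2 kcal/mol at B3LYP-D3(BJ)/def2-SVP, 77.1 kcal/mol at M06-2X/def2-TZVP and 80.2 kcal/mol at ωB97M-V/def2-TZVP.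

The items of the forecast can now be taken one by one. On the position of the transition state: the blind forecast that the transition state would be late holds: the transition state is late. On the forming bond: the blind forecast of 1.70 Å for C1-N6 at the transition state came out 0.15 Å too long, which counts as a hit. On the breaking bond: the forecast of 1.95 Å for C3-C1 came out 0.12 Å too long, which counts as a hit. On the barrier: the blind forecast of 45.0 kcal/mol for the barrier in electronic energy above the minimum at the reactant end of the path at ωB97M-V/def2-TZVP//B3LYP-D3(BJ)/def2-SVP in the gas phase came out 35.2 kcal/mol too low.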